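I start with what is drawn. The diene partner is `Br[c:3]1o[cH:4][cH:7][cH:9]1`, a five-membered ring with one oxygen. C3 and C4 both sit next to that oxygen. C3 carries the bromine. C4 carries a hydrogen. C9 and C7 are the two inner carbons of the diene. The other partner is `N#C[C:5](C#N)=[CH2:6]`. C5 bears both cyano groups. C6 is a plain methylene end.

Now the fork. Each path closes two new bonds, and the reacting atoms form a ring of six at the transition state. On the meta path, C3-C6 forms and C4-C5 forms. The bromine carbon meets the methylene end, and the product is `N#C[C:5]1(C#N)[CH2:6][C@:3]2(Br)[CH:9]=[CH:7][C@H:4]1O2`. On the ortho path, C3-C5 forms and C4-C6 forms. The bromine carbon meets the dicyano carbon, and the product is `N#C[C:5]1(C#N)[CH2:6][C@H:4]2[CH:7]=[CH:9][C@:3]1(Br)O2`. In both, C9-C7 rises to a double bond, and C5-C6, C3-C9 and C4-C7 drop to single bonds. I commit to that map before going on.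

What would one expect from the structures alone? The forecaster reasoned that the methylene end C6 would be the electrophilic end of the alkene. It expected the bond to C6 to run ahead of the bond to C5. It pictured positive charge building on the furan and negative charge on the dicyano carbon. The forecaster argued that on the ortho path this positive charge would rest on C3, where both the ring oxygen and the bromine lone pairs could support it. On the meta path the charge was thought to rest on C4, with only the oxygen to help. Against this the forecaster thought of the cost of joining the bromine carbon to the dicyano carbon, and it judged that this cost would stay small with that bond still long. The forecaster expected that the ortho path would have the lower barrier by a small margin.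

Before any energy I fix the convention: barriers are counted from the separated molecules; unless something else is named they are given in electronic energy, in the gas phase, at ωB97M-V/def2-TZVP//B3LYP-D3(BJ)/def2-SVP. On the two barriers, the blind forecast that the ortho path would have the lower barrier does not hold: the barrier in electronic energy above the separated molecules at ωB97M-V/def2-TZVP//B3LYP-D3(BJ)/def2-SVP in the gas phase on the meta path, 13.1 kcal/mol, and that on the ortho path, 12.4 kcal/mol, are about the same. I put the gap beside it: the barrier in electronic energy above the separated molecules at ωB97M-V/def2-TZVP//B3LYP-D3(BJ)/def2-SVP in the gas phase of the ortho path and that of the meta path lie 0.7 kcal/mol apart, which counts as about the same. For the verdict, the ortho path and the meta path lie too close to name a winner.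

Next I ask what sets the two saddle points apart. One note on terms: charges are IAO charges and bond orders are Wiberg bond orders in the IAO basis, at B3LYP-D3(BJ)/def2-SVP. I take the meta path and its two new bonds: at the meta transition state, C4-C5 is less advanced than C3-C6. I take the ortho path the same way: at the ortho transition state, C3-C5 is less advanced than C4-C6. How evenly do the bond changes run on each path? Side by side, the synchronicity at the meta transition state, 0.54, is larger than that at the ortho transition state, 0.39.

Then the charges. The meta saddle point shows a charge of -0.23 e on C6 at the meta transition state and a charge of -0.14 e on C5. The ortho saddle point shows a charge of -0.22 e on C6 at the ortho transition state and a charge of -0.16 e on C5. On the hydrogen-bearing furan end, the charge on C4 at the ortho transition state, 0.06 e, is more negative than that at the meta transition state, 0.10 e. What the paths share I note once: the two paths are about the same in the mean share of their change in bond order that the two forming bonds have made and the charge on C3, all at the transition state.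

Now the product side. For the energies of reaction, the reaction energy in electronic energy between the separate, relaxed molecules of the two sides at ωB97M-V/def2-TZVP//B3LYP-D3(BJ)/def2-SVP in the gas phase on the meta path, -15.4 kcal/mol, is lower than that on the ortho path, -14.0 kcal/mol.

One check remains, the barriers at the level of the geometries themselves. There, the barrier in electronic energy above the separated molecules at B3LYP-D3(BJ)/def2-SVP in the gas phase on the ortho path, 6.4 kcal/mol, is lower than that on the meta path, 8.8 kcal/mol.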